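The question is what barrier this step has, how it stands among the steps of its class, and what is to be allowed for on a next step of that class. As drawn in `C/[C:6](N)=[CH:3]/C[CH:8]=O>>C[CH:6](N)[CH:3]1C[C:8]1=O`, C6 carries an amino group and a methyl group and is double-bonded to C3, C3 carries one hydrogen and a methylene group, and that methylene group leads to C8, an aldehyde carbon that carries H8 and a double-bonded oxygen. The steps classed with this one are steps that start from one molecule, taken from a public data set and computed anew; they share one pattern of bonds with it: a carbon-carbon bond forms, a carbon-hydrogen bond forms, a carbon-hydrogen bond breaks and a carbon-carbon double bond becomes a single bond. For the class it counts which bonds change and which of them share an atom, nothing else in the molecule; no member has more than 9 non-hydrogen atoms. The reactant is an enamine and an aldehyde in one open chain of five carbons. H8 is the atom that changes place: C8-H8 breaks and C6-H8 forms. C8-C3 forms, and C6-C3 drops to a single bond. At the saddle point C6, C3, C8 and H8 make up a ring of four atoms. The product `C[CH:6](N)[CH:3]1C[C:8]1=O` is a cyclopropanone: its new ring holds three carbons, C3, the methylene carbon and C8, and its carbonyl group is at C8. Outside the ring, C3 bears its hydrogen and C6, and C6 is a saturated carbon with the amino group, the methyl group and the former H8. Both barriers are electronic energies in the gas phase, counted from the minimum at the reactant end of the path, on geometries from B3LYP-D3(BJ)/def2-SVP. This step's barrier reads 70.6 kcal/mol at M06-2X/def2-TZVP and 71.5 kcal/mol at ωB97M-V/def2-TZVP, a move by +0.9 kcal/mol. The class's own record, 53 steps computed alike: a median move of -0.5 kcal/mol, eight of ten from -2.0 kcal/mol to +0.8 kcal/mol: this step lies over the upper end of that span. The class's median move is small, -0.5 kcal/mol, so it is the allowance that counts; the barrier at ωB97M-V/def2-TZVP of a next step computed alike is estimated by its barrier at M06-2X/def2-TZVP with the class's median added, give or take 1.5 kcal/mol: in the class itself that held for eight of ten or more of the steps. This step's own barriers, 70.6 kcal/mol at M06-2X/def2-TZVP and 71.5 kcal/mol at ωB97M-V/def2-TZVP, differ by 0.9 kcal/mol; once the median is added the distance is 1.4 kcal/mol (the sum: 70.1 kcal/mol): within the allowance; for this one step adding the median widens the miss; the allowance is the greater distance from the median to an end of the span, so a step past the end nearer the median may still lie within it. This step is itself among the 53 steps counted.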